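`COC(=O)[C:5]1=[CH:4]C[CH:3]=[CH:2]1.FC(F)(F)[CH:7]=[O:8]`

A methyl ester group sits on C5, directly bonded to the reacting carbon C4, and a trifluoromethyl group sits on the reacting carbon C7 of the aldehyde: `COC(=O)[C:5]1=[CH:4]C[CH:3]=[CH:2]1.FC(F)(F)[CH:7]=[O:8]>>COC(=O)[C:5]1=[CH:2][C@H:3]2C[C@@H:4]1[C@@H:7](C(F)(F)F)[O:8]2`. The step drawn here, read from left to right, is a hetero-Diels-Alder reaction of a diene with a heterodienophile. The diene `COC(=O)[C:5]1=[CH:4]C[CH:3]=[CH:2]1` is a ring of five carbons. A double bond joins C4 to C5, a second double bond joins C2 to C3, a single bond joins C5 to C2, and a methylene carbon links C3 to C4. The diene ends are C3 and C4, each bearing one hydrogen and each bonded to the methylene carbon. The inner carbon C2 bears one hydrogen, whereas the inner carbon C5 bears the ester group. The heterodienophile `[O:8]=[CH:7]C(F)(F)F` is trifluoroacetaldehyde: C7 carries one hydrogen and the trifluoromethyl group and is double-bonded to O8. Two bonds form: C4-C7 joins the diene end beside the ester-bearing carbon to the aldehyde carbon, and C3-O8 joins the other diene end to the aldehyde oxygen. C4-C5, C2-C3 and C7-O8 each drop to a single bond, and C5-C2 rises to a double bond. The product `COC(=O)[C:5]1=[CH:2][C@H:3]2C[C@@H:4]1[C@@H:7](C(F)(F)F)[O:8]2` is a bridged bicycle in which the methylene carbon and the C7-O8 link both span C3 and C4. C3 now bears the ring oxygen O8, and C4 now bears C7. In this class two molecules meet at the saddle point; level, geometries and harmonic frequencies: B3LYP-D3(BJ)/def2-SVP, gas phase; both barriers count from the separated molecules. Vibrations keep half a quantum each even at absolute zero: the zero-point energy; its change on the way to the saddle point goes into the barrier. +2.0 kcal/mol: that is the correction of this step, whose barrier is 6.9 kcal/mol in electronic energy and 8.9 kcal/mol with zero-point energy. Counted over 630 of the class's steps, the correction has a median of +2.0 kcal/mol; the middle four fifths reach from +1.4 kcal/mol to +2.5 kcal/mol; the step told here lies inside that range. For a further step of the class: its electronic barrier plus 2.0 kcal/mol, margin 0.6 kcal/mol: enough in at least four of five counted steps. For this step the sum is 8.9 kcal/mol, the computed barrier 8.9 kcal/mol: a gap of 0.0 kcal/mol, inside the margin.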